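Let us begin where the forecaster began, with a first look at the two structures. Here they are on the board: `C[Si](C)(C)C/[C:7]([CH3:1])=[CH:3]/[CH:6]=[O:8]>>C[Si](C)(C)C[C:7](=[CH2:1])/[CH:3]=[CH:6]\[OH:8]`.

We read the left side first. A trimethylsilylmethyl group stands on C7, and C7 also bears the methyl carbon C1, which holds H1. C7 is double-bonded to C3, C3 is joined to C6, and C6 is double-bonded to O8, the aldehyde oxygen. On the right side the former H1 is bonded to O8, which is now a hydroxyl oxygen, and C1 has become a methylene end. The trimethylsilylmethyl group stays on C7 on both sides. The drawing tells us which bonds must change: H1-O8 forms and H1-C1 breaks. C1-C7 rises to a double bond, and C3-C6 rises to a double bond. C7-C3 drops to a single bond, and C6-O8 drops to a single bond.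

The step drawn here, read from left to right, is a [1,5] sigmatropic shift of hydrogen from a methyl group, cis to the carbonyl group, to the oxygen of an enone or enal, giving a dienol.

The forecaster reasoned that this should be a costly step. It reasoned that a strong carbon-hydrogen bond must be broken, that the conjugated carbonyl would be sacrificed, and that the dienol would be less stable than the aldehyde. The forecaster judged the aldehyde a poor acceptor of hydrogen. The forecaster argued that the silicon could offer a small stabilization, but that this would change the picture only slightly. From these costs the forecaster inferred a figure for the barrier. The forecaster pictured H1 bridging C1 and O8 with both partial bonds stretched beyond their equilibrium lengths, and it guessed a length for each. The forecaster judged the two bonds nearly balanced by fractional stretching, and it concluded that the transition state would be central.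

Now we turn to the calculation, and we take the geometry ahead of the energy. What stands at the top of the path? The calculation locates a saddle point with a single imaginary frequency of 1758i cm-1. Of the stretching of the two forming and breaking bonds in the imaginary mode, H1-O8 makes up 53%.

We take the two bonds to the moving hydrogen one at a time. We start on the carbon side with H1-C1 at 1.10 Å at the reactant end of the path. Next comes H1-C1 at 1.41 Å at the transition state. The forecast of 1.40 Å for H1-C1 proved 0.01 Å too short, which counts as a hit.

Across the moving hydrogen, the oxygen side has H1-O8 at 1.24 Å, and the forecast of 1.26 Å for H1-O8 proved 0.02 Å too long, which counts as a hit. The path ends with H1-O8 at 0.97 Å at the product end of the path.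

One convention is needed for what comes next: by bond order is meant the Wiberg bond order in the IAO basis, by charge the IAO charge, at B3LYP-D3(BJ)/def2-SVP. The two bonds to the moving hydrogen show an H1-O8 bond order of 0.42 at the transition state and an H1-C1 bond order of 0.43. In the skeleton the optimised structure has a C1-C7 bond order of 1.36 and a C3-C6 bond order of 1.43. The remaining pair of skeleton bonds shows a C7-C3 bond order of 1.32 and a C6-O8 bond order of 1.42.

The charges deserve a look as well, each atom beside its own starting value. The moving hydrogen carries 0.16 e on H1 at the reactant end of the path and 0.26 e on H1 at the transition state. The methyl carbon carries -0.39 e on C1 at the reactant end of the path and -0.47 e on C1 at the transition state. The oxygen carries -0.42 e on O8 at the reactant end of the path and -0.43 e on O8 at the transition state.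

Where on the path does this structure stand? H1-O8 has made 52% of its change in bond order, and H1-C1 has made 56% of its change in bond order. On average the two forming and breaking bonds stand at 54% of their change in bond order, and the blind forecast that the transition state would be central holds: this is a central transition state. H1-C1 and H1-O8 are about equally far along at the transition state. Along the path the bonds change in one stage.

That leaves the energies, and they need a convention of their own: unless something else is named, an energy here is an electronic energy at ωB97M-V/def2-TZVP on geometries from B3LYP-D3(BJ)/def2-SVP in the gas phase and a barrier is counted from the minimum at the reactant end of the path. The step as drawn comes with a 9.8 kcal/mol reaction energy in electronic energy between the minima at the two ends of the path at ωB97M-V/def2-TZVP//B3LYP-D3(BJ)/def2-SVP in the gas phase.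

Now the height of the climb. Keeping the structures of the saddle point and of the minima on both sides as B3LYP-D3(BJ)/def2-SVP gave them, the barrier in electronic energy above the minimum at the reactant end of the path in the gas phase is 26.5 kcal/mol at B3LYP-D3(BJ)/def2-SVP, 28.8 kcal/mol at M06-2X/6-311+G(d,p), 31.2 kcal/mol at M06-2X/6-31G(d), 28.5 kcal/mol at M06-2X/def2-TZVP and 28.8 kcal/mol at ωB97M-V/def2-TZVP. The blind forecast of 41.0 kcal/mol for the barrier in electronic energy above the minimum at the reactant end of the path at ωB97M-V/def2-TZVP//B3LYP-D3(BJ)/def2-SVP in the gas phase proved 12.2 kcal/mol too high.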